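Which bonds have to be made and broken in `C[C:1](=O)[O:8]/[C:2](C)=[CH:6]\[C:9](C)=[N:7]\CC#N>>C[C:1](=O)[N:7](CC#N)/[C:9](C)=[CH:6]\[C:2](C)=[O:8]`?

As drawn, from left to right, this step is a 1,5-shift of an acyl group from oxygen to nitrogen.

N7-C1 forms and O8-C1 breaks. Each of these two bonds ends at C1, the carbonyl carbon of the acetyl group, which bears a methyl group and a carbonyl oxygen on the left of the arrow and on the right.

What is the molecule on the left? It is an open chain that holds an enol ester and an imine, joined through C6. In the enol ester, O8 bridges C1 and the alkene carbon C2. In the imine, N7 is doubly bonded to C9, and it carries the cyanomethyl group.

What is the molecule on the right? It is again an open chain, now with a ketone and an amide. C2 is the ketone carbon and O8 is its carbonyl oxygen. N7 is the amide nitrogen, bonded to C1 and to the alkene carbon C9.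

What becomes of the chain from O8 to N7? Its five atoms run O8, C2, C6, C9, N7. C2-O8 rises to a double bond and C6-C2 drops to a single bond. C9-C6 rises to a double bond and N7-C9 drops to a single bond.

A reaction energy here is the product side's energy less the reactant side's, taken between the reactant and the product, each at its lowest located minimum; throughout this class one molecule becomes another; a single level serves throughout, B3LYP-D3(BJ)/def2-SVP in the gas phase, for geometries and harmonic frequencies too. This step has an electronic reaction energy of -10.7 kcal/mol; with zero-point energy it stands at -10.2 kcal/mol: a correction of +0.5 kcal/mol. Every vibration keeps some energy even at absolute zero, its zero-point energy; as many molecules leave as entered, and what changes is how stiff the vibrations are. Over 14,077 computed steps of every class in which one molecule becomes another (up to 26 non-hydrogen atoms), around a median of 0.0 kcal/mol, four in five of the corrections lie from -0.9 kcal/mol to +1.8 kcal/mol; a step of an unknown class can go by its electronic reaction energy alone, give or take 1.8 kcal/mol. Among 156 counted steps of this class the median correction is +0.8 kcal/mol; +0.3 kcal/mol to +1.3 kcal/mol holds four in five; this step's own correction lies inside that range. Knowing the class sharpens the estimate: add 0.8 kcal/mol to the electronic reaction energy of a further step to reach the one with zero-point energy, margin 0.5 kcal/mol, as far as that range reaches from the median; what the margin covers is the correction's spread, not the error of a reaction energy. Here the rule by the count of molecules leaves -10.7 kcal/mol as it stands, and the calculation gives -10.2 kcal/mol: a gap of 0.5 kcal/mol, inside that rule's margin of 1.8 kcal/mol. The class's rule yields -10.7 kcal/mol plus 0.8 kcal/mol, that is -9.9 kcal/mol, and leaves 0.3 kcal/mol to the computed -10.2 kcal/mol: inside the class's margin of 0.5 kcal/mol; on this step the class's rule is the closer of the two.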